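`[Cl-:1].C[N+:4](C)(C)[CH2:9]c1ccc(C#N)cc1`

The bonds at stake are Cl1-C9, which forms, and C9-N4, which breaks, in `[Cl-:1].C[N+:4](C)(C)[CH2:9]c1ccc(C#N)cc1>>N#Cc1ccc([CH2:9][Cl:1])cc1.C[N:4](C)C`. C9 is the methylene carbon between the benzene ring and N4, and the ring carries a cyano group para to that methylene. On the left stand a chloride anion with its negative charge and an ammonium cation with its positive charge on N4; on the right stand two neutral molecules. The step drawn here, read from left to right, is a bimolecular nucleophilic substitution at an onium salt by an anion.

One saddle point lies between these two sides. How many numbers can stand for its barrier, and what separates them?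

How high is the barrier in the plainest count? Energies are given in electronic energy at ωB97M-V/def2-TZVP//B3LYP-D3(BJ)/ma-def2-SVP (with p functions on hydrogen) in a conductor-like polarizable continuum model of acetonitrile, unless something else is named, and a barrier is counted from the separated molecules; the geometries were optimised in that medium too. The calculation gives a 28.6 kcal/mol barrier at ωB97M-V/def2-TZVP//B3LYP-D3(BJ)/ma-def2-SVP (with p functions on hydrogen) in a conductor-like polarizable continuum model of acetonitrile, in electronic energy, above the separated molecules.

What happens to that number as the kind of energy moves on from the bare electronic one? With zero-point energy included, the saddle point stands at a 25.3 kcal/mol barrier at ωB97M-V/def2-TZVP//B3LYP-D3(BJ)/ma-def2-SVP (with p functions on hydrogen) in a conductor-like polarizable continuum model of acetonitrile, in electronic energy with zero-point energy, above the separated molecules. Enthalpy is the next kind, and here the computed value is a 25.6 kcal/mol barrier at ωB97M-V/def2-TZVP//B3LYP-D3(BJ)/ma-def2-SVP (with p functions on hydrogen) in a conductor-like polarizable continuum model of acetonitrile, in enthalpy, above the separated molecules.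

What does free energy make of the same saddle point? The harmonic treatment yields a 31.4 kcal/mol barrier at ωB97M-V/def2-TZVP//B3LYP-D3(BJ)/ma-def2-SVP (with p functions on hydrogen) in a conductor-like polarizable continuum model of acetonitrile, in free energy (harmonic, 1 atm), above the separated molecules. A separate treatment of the low modes brings a 32.1 kcal/mol barrier at ωB97M-V/def2-TZVP//B3LYP-D3(BJ)/ma-def2-SVP (with p functions on hydrogen) in a conductor-like polarizable continuum model of acetonitrile, in free energy (low modes after Grimme, 1 atm), above the separated molecules.

What is left to choose in a free energy? The standard state of a free energy for a dissolved species is the reference pressure or concentration to which every species in the balance is referred. With the standard state taken as a concentration, the harmonic treatment comes to a 29.5 kcal/mol barrier at ωB97M-V/def2-TZVP//B3LYP-D3(BJ)/ma-def2-SVP (with p functions on hydrogen) in a conductor-like polarizable continuum model of acetonitrile, in free energy (harmonic, 1 M), above the separated molecules. The treatment of the low modes on that same footing comes to a 30.2 kcal/mol barrier at ωB97M-V/def2-TZVP//B3LYP-D3(BJ)/ma-def2-SVP (with p functions on hydrogen) in a conductor-like polarizable continuum model of acetonitrile, in free energy (low modes after Grimme, 1 M), above the separated molecules.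

Does the barrier stay at one figure when the electronic energy is evaluated with other functionals and basis sets? Level after level on the same structures (the saddle point and the minima on both sides, from B3LYP-D3(BJ)/ma-def2-SVP (with p functions on hydrogen)), the barrier in electronic energy above the separated molecules in a conductor-like polarizable continuum model of acetonitrile reads 27.6 kcal/mol at B3LYP-D3(BJ)/ma-def2-SVP (with p functions on hydrogen), 22.6 kcal/mol at B3LYP-D3(BJ)/def2-TZVP, 30.7 kcal/mol at M06-2X/def2-TZVP, 30.5 kcal/mol at ωB97X-D/def2-TZVP and 28.6 kcal/mol at ωB97M-V/def2-TZVP.

Where does the step lead when Cl1-C9 stands and C9-N4 is gone?

The path closes with a reaction energy of 26.3 kcal/mol at B3LYP-D3(BJ)/ma-def2-SVP (with p functions on hydrogen) in a conductor-like polarizable continuum model of acetonitrile, in electronic energy, between the minima at the two ends of the path. The step closes with a reaction energy of 22.4 kcal/mol at ωB97M-V/def2-TZVP//B3LYP-D3(BJ)/ma-def2-SVP (with p functions on hydrogen) in a conductor-like polarizable continuum model of acetonitrile, in electronic energy, between the minima at the two ends of the path.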